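Question: for the ring contraction `O=[c:1]1[n:8][cH:3]o[nH:9]1>>O=[C:1]=[N:8][CH:3]1O[NH:9]1`, what does a forecast made from the structures alone say about the transition state and the barrier, and what does the calculation return on each point?

The forecaster could see the two drawn structures, the list of bonds that change, and the level and medium of the calculation. No energy, no length and no bond order lay before it. The drawn structures say this. The reactant `O=[c:1]1[n:8][cH:3]o[nH:9]1` is a five-membered ring in which N9 is bonded to the carbonyl carbon C1 and to the ring oxygen, while C3 sits between that oxygen and N8. In the product `O=[C:1]=[N:8][CH:3]1[NH:9]O1`, N9 is bonded to C3, so a three-membered ring of C3, the oxygen and N9 stands there, and C1 and N8 hang from C3 as an isocyanate arm. N9-C3 forms and N9-C1 breaks. The reacting atoms C1, N8, C3 and N9 make up a ring of four atoms at the transition state.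

The forecaster reasoned that the reactant is a conjugated heterocycle with a stabilised carbonyl group, and that the product gives up this delocalisation for a small ring with nitrogen next to oxygen. It reasoned that the step should therefore cost much energy. From that it expected a transition state lying close to the product side. The forecaster pictured N9-C1 as already stretched a good way, and it expected N9-C3 to be closing but still long. The forecaster argued that the cost of the small ring would be paid almost wholly on the way up, and that the departing carbon would give the migrating nitrogen scant help. The barrier was therefore expected to be of the size of a thermal fragmentation of a heterocycle.

Now the calculation, beginning with the geometry of the saddle point. It is a true one, with a single imaginary frequency of 746i cm-1, and the path has a single stage. The forming bond is found as N9-C3 at 1.70 Å at the transition state, on its way to N9-C3 at 1.43 Å at the product end of the path. On this distance, the blind forecast of 1.85 Å for N9-C3 at the transition state came out 0.15 Å too long, which counts as a hit. The breaking bond starts with N9-C1 at 1.41 Å at the reactant end of the path, and the optimised saddle point has N9-C1 at 1.71 Å at the transition state. The forecast of 1.95 Å for N9-C1 came out 0.24 Å too long.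

The next question is how far the bonds have come. A word on definitions is needed here: the bond orders are of Wiberg's kind, in the IAO basis and the charges are IAO charges, at B3LYP-D3(BJ)/def2-SVP. The saddle point shows an N9-C3 bond order of 0.51 at the transition state and an N9-C1 bond order of 0.62. Counted as progress, N9-C3 stands at 50% of its change in bond order, and N9-C1 stands at 42% of its change in bond order. The two bonds that only change their order stand at a C3-N8 bond order of 1.34 and a C1-N8 bond order of 1.31. Over both reacting bonds, on average the two forming and breaking bonds stand at 46% of their change in bond order. As to the place of the saddle point along the path, the blind forecast that the transition state would be late does not hold: the transition state is central.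

What remains is the energy. The convention is as follows: energies are given in electronic energy at ωB97M-V/def2-TZVP//B3LYP-D3(BJ)/def2-SVP in the gas phase, unless something else is named, and a barrier is counted from the minimum at the reactant end of the path. The two ends of the path are separated by a reaction energy of 25.2 kcal/mol in electronic energy between the minima at the two ends of the path at ωB97M-V/def2-TZVP//B3LYP-D3(BJ)/def2-SVP in the gas phase. For the climb, two other functionals come first: one gives a 75.5 kcal/mol barrier in electronic energy above the minimum at the reactant end of the path at B3LYP-D3(BJ)/def2-SVP in the gas phase. The second returns a 74.1 kcal/mol barrier in electronic energy above the minimum at the reactant end of the path at M06-2X/def2-TZVP//B3LYP-D3(BJ)/def2-SVP in the gas phase. The reference treatment yields a 73.6 kcal/mol barrier in electronic energy above the minimum at the reactant end of the path at ωB97M-V/def2-TZVP//B3LYP-D3(BJ)/def2-SVP in the gas phase. Against this value, the blind forecast of 55.0 kcal/mol for the barrier in electronic energy above the minimum at the reactant end of the path at ωB97M-V/def2-TZVP//B3LYP-D3(BJ)/def2-SVP in the gas phase came out 18.6 kcal/mol too low.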